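`Br[C+]([CH:7]=[CH2:8])[CH:5]=[CH2:3]>>BrC1=[CH:5][CH2:3][CH2:8][CH+:7]1`

`Fc1ccc([C+]([CH:7]=[CH2:8])[CH:5]=[CH2:3])cc1>>Fc1ccc(C2=[CH:5][CH2:3][CH2:8][CH+:7]2)cc1`

Read from left to right, both reactions drawn here are of one class: each is a 4 pi electrocyclic ring closure of a pentadienyl cation.

The single change between the two structures is the group on the central carbon of the chain: the bromo member carries a bromine atom there, the 4-fluorophenyl member a benzene ring with a fluorine atom para to the point of attachment. The rest of the two reactants is identical. Each is a cation of five carbons in a row, with the formal positive charge on the central carbon and a vinyl arm on either side of it; one arm consists of C5 and C3, the other of C7 and C8, with C3 and C8 as the terminal methylene carbons. In both reactions one bond forms, C8-C3, between the two chain ends. No bond breaks. C8-C7 drops to a single bond, and C5-C3 drops to a single bond. The carbon that bears the group gains no bond; it is next to C5 and C7 and lies two bonds from each end of C8-C3. Each product is a five-membered carbocyclic cation. Its ring holds a double bond between the group-bearing carbon and C5, the adjacent methylene carbons C3 and C8, and C7 with the formal positive charge.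

A gap is called only where it is larger than 1.0 kcal/mol; the barriers are given in electronic energy, in the gas phase; either member's barrier starts from the reactant at its lowest located minimum; the energies at both levels rest on the geometries optimised at B3LYP-D3(BJ)/def2-SVP. The bromo member's barrier stands at 14.1 kcal/mol and the 4-fluorophenyl member's at 14.9 kcal/mol at B3LYP-D3(BJ)/def2-SVP: the two lie 0.8 kcal/mol apart, too close to call. At ωB97M-V/def2-TZVP one finds a barrier of 10.7 kcal/mol for the bromo member and of 12.4 kcal/mol for the 4-fluorophenyl member, a gap of 1.7 kcal/mol with the bromo member as the lower. Set against B3LYP-D3(BJ)/def2-SVP, ωB97M-V/def2-TZVP moves the bromo member's barrier by -3.4 kcal/mol and the 4-fluorophenyl member's by -2.5 kcal/mol; the gap, the 4-fluorophenyl member's barrier less the bromo member's, goes from +0.8 kcal/mol to +1.7 kcal/mol: a move of 0.9 kcal/mol. Over 72 counted pairs, made of 38 reactions of this class, 2.4 kcal/mol is the median size of a barrier's move and 0.9 kcal/mol that of a gap's; eight of ten gaps move by 1.6 kcal/mol or less; where the gap is called at B3LYP-D3(BJ)/def2-SVP, in 61 pairs, the order holds at ωB97M-V/def2-TZVP in 56, turns in none and is too close to call in 5; this pair is one of those counted. If a further pair of this class is in question, carry the gap over from B3LYP-D3(BJ)/def2-SVP to ωB97M-V/def2-TZVP unchanged and allow 1.6 kcal/mol, which covers eight cases of ten; a single barrier is another matter: its median move, 2.4 kcal/mol, is at least twice the gap's, 0.9 kcal/mol; these numbers leave aside how near either level comes to the truth. This pair's gap moves by 0.9 kcal/mol, within the allowance of 1.6 kcal/mol; the order of the two is too close to call at B3LYP-D3(BJ)/def2-SVP and called at ωB97M-V/def2-TZVP, with the bromo member the lower.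

How often such an estimate holds was counted on some computed cases of the class; for further cases it may hold less often.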